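`CCCC(CCC)[S@@H+:8][SiH2-:7]>>CCCC(CCC)[S:8][SiH3:7]`

`Clc1cccc(C(c2cccc(Cl)c2)[S@H+:8][SiH2-:7])c1>>Clc1cccc(C(c2cccc(Cl)c2)[S:8][SiH3:7])c1`

Taken from left to right as drawn, each of the two reactions is a shift of a hydrogen from sulfur to silicon in the Lewis adduct of a silylene with a single thiol molecule, the second half of the insertion into the S-H bond, computed in the gas phase.

The single change between the two structures lies on the carbon bound to S8: in the propyl member this carbon bears two propyl chains, and in the 3-chlorophenyl member it bears two 3-chlorophenyl rings. On the left-hand side of each reaction stands the adduct. There S8 is bonded to that carbon, to Si7 and to H8, and it has a formal positive charge; Si7 is bonded to S8 and to two hydrogens, and it has a formal negative charge. On the right-hand side stands a neutral molecule. Here S8 is bonded to the carbon and to Si7, and Si7 bears three hydrogens, the former H8 among them. The bond that the right-hand side has and the left-hand side has not is Si7-H8; the bond that is gone is S8-H8. Both reactions are alike in these changes. The varied group stands in the same place on the left-hand and right-hand sides, on neither of the atoms S8 and Si7. Each propyl chain or 3-chlorophenyl ring is attached to the carbon next to S8. That one carbon separates it from S8, and that carbon and S8 separate it from Si7.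

For both members the reaction energy is taken between the reactant and the product, each at its lowest located minimum, right-hand side less left-hand side; reaction energies are ranked with their signs, the more negative being the lower, and not ranked at 1.0 kcal/mol or less apart; the four reaction energies are computed at B3LYP-D3(BJ)/def2-SVP for the gas phase; the structures of reactants and products were optimised once, at B3LYP-D3(BJ)/def2-SVP, and their harmonic frequencies come from that level too; a molecule's zero-point-corrected energy takes in, beside the electronic energy, the energy that its harmonic vibrations keep at absolute zero. The propyl member has a reaction energy of -43.2 kcal/mol in electronic energy, the 3-chlorophenyl member one of -44.6 kcal/mol: a difference of 1.4 kcal/mol, and the 3-chlorophenyl member lies lower. Taken in the zero-point-corrected energy, the reaction energy is -42.5 kcal/mol in the propyl member's case and -43.7 kcal/mol in the 3-chlorophenyl member's; the two differ by 1.2 kcal/mol, with the 3-chlorophenyl member the lower. Subtracting the propyl member's reaction energy from the 3-chlorophenyl member's gives the energy of a formal exchange: the 3-chlorophenyl member's reaction forwards, the propyl member's backwards. The shifts from electronic energy to the zero-point-corrected energy are +0.7 kcal/mol (the propyl member) and +0.9 kcal/mol (the 3-chlorophenyl member); with its sign, the difference is -1.4 kcal/mol before and -1.2 kcal/mol after the change, 0.2 kcal/mol apart. For this class the count runs over 123 pairs, which draw on 117 reactions: the median sizes are 0.8 kcal/mol for the shift of a reaction energy and 0.1 kcal/mol for the change of a difference; in eight pairs out of ten the change stays at 0.2 kcal/mol or less; 60 pairs can be ranked in electronic energy, and in the zero-point-corrected energy the ranking is unchanged in 54, reversed in none and lost, as too close, in 6; the pairs counted for the class include this pair. On a further pair from this class, the difference in electronic energy serves as the estimate in the zero-point-corrected energy, to within 0.2 kcal/mol eight times out of ten; the ranking is kept in 54 of 60 ranked pairs; single reaction energies are shifted at least twice as much, 0.8 kcal/mol against 0.1 kcal/mol in the median; what is measured is the change of the kind of energy, not the error of the harmonic treatment. This pair's own difference changes by 0.2 kcal/mol between the two settings, within the rule's 0.2 kcal/mol; the ranking is the same both times: the 3-chlorophenyl member lies lower in electronic energy and in the zero-point-corrected energy.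

How often such an estimate holds was counted on some computed cases of the class; for further cases it may hold less often.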